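What does the transition state of `C=C[C:1]#[N+:6][O-:4].C/[CH:5]=[N:2]/c1ccc(F)cc1>>C=C[C:1]1=[N:6][O:4][C@H:5](C)[N:2]1c1ccc(F)cc1` look like, and how high is the barrier to it?

The step drawn here, read from left to right, is a 1,3-dipolar cycloaddition of a nitrile oxide to an imine.

Partner A is `C=C[C:1]#[N+:6][O-:4]`, which bears C1, O4 and N6, and partner B is `C/[CH:5]=[N:2]/c1ccc(F)cc1`, which bears N2 and C5. Two bonds form, C1-N2 and O4-C5, and they close a five-membered ring of C1, N2, C5, O4 and N6. C1 and O4 are the two ends of partner A that take up the new bonds, and N2 and C5 are the two atoms of partner B that receive them. N2-C5 drops to a single bond. C1-N6 is drawn triple on the left and double on the right. C1 carries the vinyl group, C5 a methyl group and N2 the fluorophenyl group. C5 ends up as a stereocentre in the product.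

Is there an intermediate on the way from the two partners to the ring? The path runs in one stage.

What do the two new bonds measure at the saddle point? The optimised structure has C1-N2 at 2.01 Å and O4-C5 at 2.42 Å at the transition state. Compare C1-N2 measuring 1.40 Å at the product end of the path and O4-C5 measuring 1.44 Å. What motion carries the system over the saddle point? The structure has a single imaginary frequency of 404i cm-1. Of the stretching of the two forming bonds in the imaginary mode, C1-N2 makes up 82%, and of the stretching of the two forming bonds in the imaginary mode, O4-C5 makes up 18%.

The bond orders are of Wiberg's kind, in the IAO basis and the charges are IAO charges, at B3LYP-D3(BJ)/def2-SVP. How far has each bond come by that point? C1-N2 stands at 32% of its change in bond order at the transition state, and O4-C5 stands at 18% of its change in bond order. On average the two forming bonds stand at 25% of their change in bond order, and this is an early transition state. As for the sequence, along the path O4-C5 lags behind C1-N2. The bonds already present in the drawing carry a C1-N6 bond order of 2.02 at the transition state, an N2-C5 bond order of 1.66 and an N6-O4 bond order of 1.35.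

Which partner gives electrons as the two approach? Partner B has given up 0.11 e of charge at the transition state, and partner A has taken up 0.11 e of charge at the transition state.

Now the energy. Unless something else is named, an energy here is an electronic energy at ωB97M-V/def2-TZVP on geometries from B3LYP-D3(BJ)/def2-SVP in the gas phase, and a barrier is counted from the complex of the two partners. The step has a barrier in electronic energy above the complex of the two partners at ωB97M-V/def2-TZVP//B3LYP-D3(BJ)/def2-SVP in the gas phase that comes to 16.5 kcal/mol. What does it cost to bend each partner into shape? The 21.9 kcal/mol of electronic energy to distort partner A, the 1.8 kcal/mol of electronic energy to distort partner B and the electronic interaction energy of -19.9 kcal/mol between them add up to the barrier of 3.8 kcal/mol in electronic energy above the separated molecules at B3LYP-D3(BJ)/def2-SVP in the gas phase. Where does the step end? The ring closes with a -35.6 kcal/mol reaction energy in electronic energy between the minima at the two ends of the path at ωB97M-V/def2-TZVP//B3LYP-D3(BJ)/def2-SVP in the gas phase.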